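Which bonds have to be made and broken in `CCC(=O)[C:4]1=[CH:5][CH:6]=[CH:9][C@@:8]1(C)[CH:3]=O>>CCC(=O)[C@:4]1([CH:3]=O)[CH:5]=[CH:6][CH:9]=[C:8]1C`? C3-C4 has to form and C3-C8 has to break. The step drawn here, read from left to right, is a [1,5]-sigmatropic shift of an acyl group around a cyclopentadiene ring.

Now take the reactant and walk round its ring with me. You have five carbons in the order C4, C5, C6, C9, C8, and C8 is bonded back to C4. Where are the double bonds? As drawn, one joins C4 and C5 and another joins C6 and C9, with the single bond C5-C6 between them. Four ring atoms are alkene carbons, and C8 is the one saturated ring atom.

What does C8 carry? It bears a methyl group and the formyl group, whose carbon is C3. C8 has four carbon neighbours and no hydrogen, and it is drawn as a stereocentre. C4 carries the propanoyl group through that group's carbonyl carbon, while C5, C6 and C9 each carry one hydrogen.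

Which substituent changes its ring atom? It is the formyl group: C3 keeps its hydrogen and its oxygen, and its bond to the ring now runs to C4. The methyl group stays on C8 and the propanoyl group stays on C4.

And the ring's double bonds? C4-C5 drops to a single bond and C6-C9 drops to a single bond, while C5-C6 rises to a double bond and C8-C9 rises to a double bond. In the product, you find C4 as the saturated ring atom and a new stereocentre, bearing both the formyl and the propanoyl group, and C8 as an alkene carbon bearing the methyl group.

B3LYP-D3(BJ)/def2-SVP, gas phase, for energies, geometries and harmonic frequencies alike; in this class one molecule passes through the saddle point, and both barriers count from the reactant at its lowest located minimum. The energy that vibrations keep at absolute zero, the zero-point energy, differs between starting point and saddle point: that difference is added. This reaction's barrier: 16.0 kcal/mol in electronic energy, 15.0 kcal/mol with zero-point energy; the correction is -1.0 kcal/mol. In the 145 reactions counted for this class the median correction is -1.0 kcal/mol, four in five from -1.5 kcal/mol to -0.8 kcal/mol. Among these reactions a correction of -1.0 kcal/mol brought the electronic barrier to the one with zero-point energy, within a margin of 0.5 kcal/mol, in at least four cases in five. Here: 16.0 kcal/mol less 1.0 kcal/mol leaves 15.0 kcal/mol, against 15.0 kcal/mol computed: 0.0 kcal/mol apart, inside the margin.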